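How far has this step come at its saddle point, and how does that stand among the steps of its class?

At the reactant end of the path, before any bond has started to change, there are two separate molecules. One is the azide `C=CC[N:9]=[N+:3]=[N-:8]`, the other the alkene `CC[C:6](C)=[CH2:7]`. Drawn from end to end, the step is `C=CC[N:9]=[N+:3]=[N-:8].CC[C:6](C)=[CH2:7]>>C=CC[N:9]1[N:3]=[N:8][C@:6](C)(CC)[CH2:7]1`. The step drawn here, read from left to right, is a 1,3-dipolar cycloaddition of an azide to an alkene.

Take the azide atom by atom. Its three nitrogens form a chain: N9, N3, N8. N9 stands at one end of the chain and carries the allyl group, a methylene joined to a vinyl group. N3 is the central nitrogen, with the formal positive charge, and its two neighbours are N9 and N8. N8 is the terminal nitrogen, with the formal negative charge, and it bears no substituent. N9-N3 and N3-N8 are both drawn as double bonds. The alkene has its double bond between C7 and C6. C7 is a methylene end with two hydrogens. C6 carries a methyl group and an ethyl group, and it has no hydrogen.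

Two bonds form in this step. N9-C7 is a new bond: it joins the nitrogen that carries the allyl group to the methylene end of the alkene. N8-C6 is a new bond as well: it joins the terminal nitrogen to the carbon with the methyl and ethyl groups. N9-N3 drops to a single bond. C7-C6 drops to a single bond. N3-N8 is drawn double on both sides of the arrow. At the saddle point the reacting atoms N9, N3, N8, C6 and C7 form a ring of five atoms.

The product is `C=CC[N:9]1[CH2:7][C@@:6](C)(CC)[N:8]=[N:3]1`. The carbon-carbon double bond of the allyl group stands on both sides of the arrow, outside the new ring. In the product N9 carries the allyl group and has N3 and C7 as its ring neighbours. C7 is a ring methylene between N9 and C6. C6 has four neighbours: N8, C7, the methyl group and the ethyl group.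

Counted from the complex of the two partners, the energies are electronic, at B3LYP-D3(BJ)/def2-SVP in the gas phase; how far a bond has come is measured by the share made of its change in Wiberg bond order from end to end of the path. The barrier comes to 19.0 kcal/mol, the reaction energy to -24.9 kcal/mol. The saddle point in numbers: N9-C7 2.16 Å (bond order 0.32) and N8-C6 2.18 Å (bond order 0.33). The 434 steps of its class, computed alike, have a median of 35% for how far the two forming bonds have come at the saddle point, and eight of ten lie between 26% and 39%; here it is 34% on the mean: this step lies inside that span. These steps split at their median reaction energy, -21.0 kcal/mol: the more downhill half has its saddle points at a median of 34%, the other half at 37%: in this class the bonds have come less far at the saddle points of the more downhill steps; this step is of the more downhill half. Three classes computed alike, in the order of their median reaction energies, each with that median and with the median of how far the bonds have come at its saddle points: 274 steps of the kind a retro-Diels-Alder loss of dinitrogen from a 3,6-dihydropyridazine to a diene: -31.5 kcal/mol, 38%; this step's own class, 434 steps: -21.0 kcal/mol, 35%; 333 steps of the kind a cheletropic loss of carbon monoxide from a cyclic ketone to a diene: +28.4 kcal/mol, 58%. A next step of this step's class has 9 points to allow for around the class's median: eight of ten or more of its steps keep within that; less far the more downhill that next step is.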